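Which bonds change in `O=[C:5]1[CH2:8][C@@H:3](Br)[CH2:4]1>>O=[C:5]=[CH2:8].Br[CH:3]=[CH2:4]`, and where does this step stand among the steps of its class in the calculation?

As drawn, from left to right, this step is a [2+2] cycloreversion of a cyclobutanone to a ketene and an alkene.

C8-C3 and C4-C5 have to break. C8-C5 rises to a double bond in the product `[CH2:8]=[C:5]=O`, and C3-C4 rises to a double bond in the product `[CH2:4]=[CH:3]Br`. The reactant `O=[C:5]1[CH2:8][CH:3](Br)[CH2:4]1` is a four-membered carbon ring in which C5, the carbonyl carbon, is bonded to the methylene carbons C8 and C4, and both of these are bonded to C3. C3 carries a bromine atom and one hydrogen. On the product side, the ketene has C5 between the oxygen atom and the methylene carbon C8, with a double bond to each. Bromoethene, the second product, is a two-carbon alkene with the bromine atom on C3 and a methylene end at C4.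

The comparison is of electronic energies in the gas phase; each reaction energy is taken between the separate, relaxed molecules of the two sides; one set of geometries, optimised at B3LYP-D3(BJ)/def2-SVP, serves both levels. For this step the calculation gives a reaction energy of 25.0 kcal/mol at M06-2X/def2-TZVP and of 27.3 kcal/mol at ωB97M-V/def2-TZVP; the shift is +2.3 kcal/mol. Within the class, over 53 counted steps, the median shift is +2.3 kcal/mol and eight of ten fall between +2.0 kcal/mol and +2.7 kcal/mol; among those counted, this step lies inside that span. For a further step of this class, its reaction energy at M06-2X/def2-TZVP plus 2.3 kcal/mol stands for the one at ωB97M-V/def2-TZVP, allowing 0.4 kcal/mol, as far as that span reaches from the median; that margin is on the change of level alone. On this step 25.0 kcal/mol plus 2.3 kcal/mol gives 27.3 kcal/mol, which is the value computed at ωB97M-V/def2-TZVP to the tenth.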